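Barrier notes: one saddle point, several numbers. Start with the drawing: `CCOC(=O)[C:9]#[N+:7][N-:3]C.FC(F)(F)[C:5]#[N:8]>>CCOC(=O)[c:9]1[n:7][n:3](C)[c:5](C(F)(F)F)[n:8]1`. On the left, C9 carries the ester group and is triple-bonded to N7, which bears the formal plus charge. N7 is joined to N3, which bears the formal minus charge and the methyl group. In the partner, C5 carries the trifluoromethyl group and is triple-bonded to N8. Two bonds form, C9-N8 and N3-C5, and on the right C9, N7, N3, C5 and N8 make up a ring of five atoms. The ester group stays on C9, and the methyl group on N3 ends up next to the ring carbon with the trifluoromethyl group.

As drawn, from left to right, this step is a 1,3-dipolar cycloaddition of a nitrile imine to a cyano group.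

Open questions for myself. How high is the saddle point above the separated molecules? How far does that figure move when I change the kind of energy? In which direction does each change move it? And where does the step end up?

Anchor first. The setting, unless another is named: electronic energy, ωB97M-V/def2-TZVP//B3LYP-D3(BJ)/def2-SVP, the gas phase, with a barrier measured from the separated molecules. In that setting, the calculation gives a 4.7 kcal/mol barrier at ωB97M-V/def2-TZVP//B3LYP-D3(BJ)/def2-SVP in the gas phase, in electronic energy, above the separated molecules.

Now the ladder, one rung at a time, with the same saddle point throughout.

Rung one is zero-point energy. The computed figure here is a 5.4 kcal/mol barrier at ωB97M-V/def2-TZVP//B3LYP-D3(BJ)/def2-SVP in the gas phase, in electronic energy with zero-point energy, above the separated molecules. The barrier, counted from the separated molecules, moves by 0.7 kcal/mol when electronic energy with zero-point energy takes the place of electronic energy at B3LYP-D3(BJ)/def2-SVP in the gas phase: the two values count as about the same.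

Rung two comes next. The enthalpy of activation is the difference in enthalpy between the saddle point and the separated starting molecules. For this step the calculation places it at a 5.1 kcal/mol barrier at ωB97M-V/def2-TZVP//B3LYP-D3(BJ)/def2-SVP in the gas phase, in enthalpy, above the separated molecules. The barrier, counted from the separated molecules, moves by 0.4 kcal/mol when enthalpy takes the place of electronic energy at B3LYP-D3(BJ)/def2-SVP in the gas phase: the two values count as about the same.

Rung three is free energy, with every mode treated as harmonic. The entry for my notes is a 17.5 kcal/mol barrier at ωB97M-V/def2-TZVP//B3LYP-D3(BJ)/def2-SVP in the gas phase, in free energy (harmonic, 1 atm), above the separated molecules. The barrier, counted from the separated molecules, rises by 12.8 kcal/mol when free energy (harmonic, 1 atm) takes the place of electronic energy at B3LYP-D3(BJ)/def2-SVP in the gas phase.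

Rung four is the treatment of the low modes. With that switch, the saddle point stands at an 18.4 kcal/mol barrier at ωB97M-V/def2-TZVP//B3LYP-D3(BJ)/def2-SVP in the gas phase, in free energy (low modes after Grimme, 1 atm), above the separated molecules. The barrier, counted from the separated molecules, rises by 13.7 kcal/mol when free energy (low modes after Grimme, 1 atm) takes the place of electronic energy at B3LYP-D3(BJ)/def2-SVP in the gas phase.

Rung five is the standard state, and both treatments of the modes need an entry. The harmonic version comes out as a 15.6 kcal/mol barrier at ωB97M-V/def2-TZVP//B3LYP-D3(BJ)/def2-SVP in the gas phase, in free energy (harmonic, 1 M), above the separated molecules. The low-mode version, the final rung, comes out as a 16.6 kcal/mol barrier at ωB97M-V/def2-TZVP//B3LYP-D3(BJ)/def2-SVP in the gas phase, in free energy (low modes after Grimme, 1 M), above the separated molecules.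

Where does the step lead?

The step has a -88.8 kcal/mol reaction energy at ωB97M-V/def2-TZVP//B3LYP-D3(BJ)/def2-SVP in the gas phase, in electronic energy, between the minima at the two ends of the path.

It also has a -84.1 kcal/mol reaction energy at B3LYP-D3(BJ)/def2-SVP in the gas phase, in electronic energy, between the minima at the two ends of the path.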